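Look at the starting molecule, `FC(F)(F)O[C:5]1=[CH:9][C@H:7]2CC[C@@H:6]1[C:1]2=[O:8]`, and read off what sits where. C1 is a ketone carbon, double-bonded to O8, and it bridges two ring carbons, C6 and C7. Each of these bridgeheads also carries one end of a two-carbon chain of methylene groups. On the other side they are joined through the alkene C9-C5: C9 is bonded to C7, and C5 is bonded to C6. C5 bears the trifluoromethoxy group; C9 bears only hydrogen. So the two bridgeheads are not alike: C6 stands next to the substituted alkene carbon, C7 next to the unsubstituted one.

What has to happen? The products are carbon monoxide, `[O+:8]#[C-:1]`, and a cyclohexadiene, `FC(F)(F)O[C:5]1=[CH:6]CC[CH:7]=[CH:9]1`. The bridge leaves: C7-C1 breaks and C6-C1 breaks. In the six-membered ring that remains, C7-C9 rises to a double bond, C5-C6 rises to a double bond, and C9-C5 drops to a single bond; in the departing bridge, C1-O8 rises to a triple bond. The trifluoromethoxy group stays on C5 throughout.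

Now you need an energy, and with it a convention: unless something else is named, an energy here is an electronic energy at B3LYP-D3(BJ)/def2-SVP in the gas phase, and a barrier is counted from the reactant at its lowest located minimum. This is also the level at which the saddle point and the minima on both sides were optimised; every other level below is a single point on those geometries.

How high is the climb at the geometry's own level? For the loss of the bridge the calculation gives a barrier of 32.9 kcal/mol in electronic energy above the reactant at its lowest located minimum at B3LYP-D3(BJ)/def2-SVP in the gas phase. And where do the separated products lie? You find a reaction energy in electronic energy between the separate, relaxed molecules of the two sides at B3LYP-D3(BJ)/def2-SVP in the gas phase that comes to 8.9 kcal/mol.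

The open question is this: what number comes out for the same saddle point at the other levels?

Take the second level that carries the same functional name. As for the barrier, set against B3LYP-D3(BJ)/def2-SVP, B3LYP-D3(BJ)/6-31G(d)//B3LYP-D3(BJ)/def2-SVP lowers the barrier, counted from the reactant at its lowest located minimum, by 1.3 kcal/mol, both in electronic energy in the gas phase. For the products this level has a reaction energy in electronic energy between the separate, relaxed molecules of the two sides at B3LYP-D3(BJ)/6-31G(d)//B3LYP-D3(BJ)/def2-SVP in the gas phase that comes to 9.1 kcal/mol.

Next comes the other functional name, in two variants. With the one, set against B3LYP-D3(BJ)/def2-SVP, M06-2X/6-31G(d)//B3LYP-D3(BJ)/def2-SVP raises the barrier, counted from the reactant at its lowest located minimum, by 2.3 kcal/mol, both in electronic energy in the gas phase. Its products give a reaction energy in electronic energy between the separate, relaxed molecules of the two sides at M06-2X/6-31G(d)//B3LYP-D3(BJ)/def2-SVP in the gas phase that comes to 8.3 kcal/mol. With the other, set against B3LYP-D3(BJ)/def2-SVP, M06-2X/def2-TZVP//B3LYP-D3(BJ)/def2-SVP raises the barrier, counted from the reactant at its lowest located minimum, by 1.5 kcal/mol, both in electronic energy in the gas phase. Here the two sides are linked by a reaction energy in electronic energy between the separate, relaxed molecules of the two sides at M06-2X/def2-TZVP//B3LYP-D3(BJ)/def2-SVP in the gas phase that comes to 3.8 kcal/mol.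

Do you want the four barriers side by side for your notes? Write them down like this: on the geometries optimised at B3LYP-D3(BJ)/def2-SVP, the saddle point's and those of the minima on both sides, the barrier in electronic energy above the reactant at its lowest located minimum in the gas phase comes to 32.9 kcal/mol at B3LYP-D3(BJ)/def2-SVP, 31.6 kcal/mol at B3LYP-D3(BJ)/6-31G(d), 35.2 kcal/mol at M06-2X/6-31G(d) and 34.4 kcal/mol at M06-2X/def2-TZVP.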